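At the reactant end of the path stands a single molecule, `C=[C:4]([CH:8]=[C:9]=[CH2:6])[NH:7]C`. Its atom C4 carries three things: a terminal methylene group, the nitrogen N7 with its methyl group and the hydrogen H7, and the chain that runs from C8 through C9 to the methylene end C6. The products are two molecules, `[CH3:6][C:9]#[CH:8]` and `C=[C:4]=[N:7]C`.

Reading one side against the other gives the list of changes. N7-H7 breaks and C6-H7 forms, so the hydrogen passes from the nitrogen to the end of the chain. C4-C8 breaks, and this is what parts the two fragments. Around these three events the neighbouring bonds shift: N7-C4 rises to a double bond, C9-C8 is drawn as a triple bond in the product, and C6-C9 drops to a single bond. The atoms H7, C6, C9, C8, C4 and N7 close a ring of six at the transition state.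

Three questions are open. Where on the path does the transition state lie? How high is it? Does the transfer of the hydrogen go along with the cleavage of the carbon skeleton, or is one of them done while the other still waits?

Two conventions are needed for what comes next: unless something else is named, an energy here is an electronic energy at B3LYP-D3(BJ)/def2-SVP in the gas phase, and a barrier is counted from the minimum at the reactant end of the path, and bond orders are Wiberg bond orders in the IAO basis.

The place to begin is the start of the stretch, with attention to the distance between H7 and its future partner C6 and to the state of the two bonds that have to go. The calculation finds that at 2% of the stretch of the path in which the bonds change the electronic energy at B3LYP-D3(BJ)/def2-SVP in the gas phase is 23.6 kcal/mol above the minimum at the reactant end of the path, with C6-H7 at 1.93 Å (bond order 0.04), N7-H7 at 1.01 Å (0.86), C4-C8 at 1.58 Å (0.97).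

The next thing to look at is the top of the profile. There the hydrogen sits between two atoms, and the quantities of interest are its distances to N7 and to C6 and what remains between C4 and C8. According to the calculation, the transition state lies at 50% of the stretch of the path in which the bonds change, and at 50% of the stretch of the path in which the bonds change the electronic energy at B3LYP-D3(BJ)/def2-SVP in the gas phase is 66.2 kcal/mol above the minimum at the reactant end of the path, with C6-H7 at 1.23 Å (bond order 0.62), N7-H7 at 1.55 Å (0.27), C4-C8 at 1.98 Å (0.43).

For the height of the saddle point the calculation gives a barrier of 66.2 kcal/mol in electronic energy above the minimum at the reactant end of the path at B3LYP-D3(BJ)/def2-SVP in the gas phase. A single-point energy on the same geometry gives a barrier of 69.2 kcal/mol in electronic energy above the minimum at the reactant end of the path at ωB97M-V/def2-TZVP//B3LYP-D3(BJ)/def2-SVP in the gas phase.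

There remains the question of sequence, which calls for the whole course of the bond orders and is settled here for one pair of bonds only. For the new bond to hydrogen and the breaking skeletal bond the calculation finds that along the path C6-H7 and C4-C8 change together.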